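In `C/[N:6]=[CH:3]/[C:9](F)=[CH:1]\[O:8][C:5](C)=O>>C[N:6](/[CH:3]=[C:9](/F)[CH:1]=[O:8])[C:5](C)=O`, N6-C5 has to be made and O8-C5 has to be broken. As drawn, from left to right, this step is a 1,5-shift of an acyl group from oxygen to nitrogen. The reactant is an enol ester in which O8 carries an acetyl group. C5 is the carbonyl carbon of that group and bears a methyl group and the carbonyl oxygen. A chain of atoms links O8 through C1, C9 and C3 to N6, the imine nitrogen, which bears a methyl group. C1 and C3 each carry one hydrogen, and C9 carries the fluorine. The reactant has its double bonds in the chain at N6-C3 and C9-C1. Between the two ends of the step, N6-C3 drops to a single bond, C3-C9 rises to a double bond, C9-C1 drops to a single bond and C1-O8 rises to a double bond. The product is a tertiary amide at N6, whose three substituents are the acetyl group, the methyl group and C3. C1 and O8 make up its aldehyde group, which stands on C9, the fluorine-bearing carbon of the new alkene. The structures are the gas-phase ones throughout, and a solvent model is laid on them in single-point calculations; the zero of every barrier is the reactant at its lowest located minimum; all barriers rest on electronic energies from B3LYP-D3(BJ)/def2-SVP. From the gas phase to a conductor-like polarizable continuum model of toluene this step's barrier goes from 14.0 kcal/mol to 13.2 kcal/mol: a change of -0.8 kcal/mol. Taking the 155 counted steps of the class together, a median shift of -0.9 kcal/mol is found, and a span of -1.5 kcal/mol to -0.2 kcal/mol for eight of ten; this step is one of the counted; it lies within that span. For a further step that belongs to this class, the barrier in the gas phase less 0.9 kcal/mol serves as the estimate of the one in the conductor-like model of toluene; the margin that goes with the estimate is 0.7 kcal/mol, the span's greatest distance from the median; the margin takes up the spread of the shift: how near a continuum model comes to a real solvent is another matter; more than half of the median shift is margin here (0.7 kcal/mol of 0.9 kcal/mol): the direction carries to a further step, the size much less so. For the step at hand, 14.0 kcal/mol less 0.9 kcal/mol gives 13.1 kcal/mol; the calculation in the conductor-like model of toluene gives 13.2 kcal/mol, so that 0.1 kcal/mol lies between the two, inside the margin; with nothing taken off the gap would be 0.8 kcal/mol.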